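`CO[c:5]1o[cH:7][cH:8][cH:4]1.O=[N+]([O-])[CH:3]=[CH2:2]`

Student: How high is the barrier when these two molecules join into the bicyclic adduct, and what does the transition state look like?

Tutor: Let me take you through it the way somebody did who saw only the drawn structures. The forecaster thought at once of a cycloaddition in which a diene and an alkene join at both ends. It reasoned that the methoxy group on C5 would push electron density through the diene toward C7. It reasoned likewise that the nitro group would draw density away from C2. The forecaster concluded that C7-C2 would be short at the transition state, and that C5-C3 would still be long there. The forecaster pictured charge passing from one molecule to the other through the shorter contact, and it inferred that the saddle point would come early. On the energy, the forecaster argued that the opposed polarisation should ease the climb, while the five-membered ring's reluctance to give up its delocalised bonding should keep the climb from vanishing.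

Now the structures themselves. The whole change is `CO[c:5]1o[cH:7][cH:8][cH:4]1.O=[N+]([O-])[CH:3]=[CH2:2]>>CO[C@:5]12O[C@H:7]([CH:8]=[CH:4]1)[CH2:2][C@@H:3]2[N+](=O)[O-]`. For names, partner A is `CO[c:5]1[cH:4][cH:8][cH:7]o1`, which bears C4, C5, C7 and C8, and partner B is `[CH2:2]=[CH:3][N+](=O)[O-]`, which bears C2 and C3. Two bonds form, C5-C3 and C7-C2, and the product is `CO[C@:5]12[CH:4]=[CH:8][C@H:7]([CH2:2][C@@H:3]1[N+](=O)[O-])O2`. In the drawing C4-C8 rises to a double bond, while C4-C5 and C7-C8 drop to single bonds. C3-C2 drops to a single bond. The reacting atoms form a ring of six at the transition state, and the path treated here is the endo one.

Begin with geometry, one contact at a time. The optimised saddle point has C5-C3 measuring 2.66 Å at the transition state. The forecast of 2.75 Å for C5-C3 is 0.09 Å longer than the calculated value and counts as a hit. The other contact appears as C7-C2 measuring 1.91 Å. For this second distance, the forecast of 2.05 Å for C7-C2 is 0.14 Å longer than the calculated value and counts as a hit. The saddle point carries a single imaginary frequency of 409i cm-1, and of the stretching of the two forming bonds in the imaginary mode, C7-C2 makes up 94%.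

Next, how far has each bond come? A convention is needed here: bond orders are Wiberg bond orders in the IAO basis and charges are IAO charges, at B3LYP-D3(BJ)/def2-SVP. By that count, C7-C2 stands at 57% of its change in bond order at the transition state, and C5-C3 stands at 12% of its change in bond order. Over the pair, on average the two forming bonds stand at 35% of their change in bond order. That brings us to the position of the saddle point along the path. The blind forecast that the transition state would be early holds: the transition state is early. As for the course of the path, the path runs in two stages through a single transition state, with no minimum between them.

You may also ask where the electrons go. In the calculation, partner A has given up 0.35 e of charge at the transition state. The frontier orbitals of the two molecules give a gap of 2.9 eV from the HOMO of partner A to the LUMO of partner B at B3LYP-D3(BJ)/def2-SVP.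

Finally the height, which was your first question. One more convention before any energy: unless something else is named, an energy here is an electronic energy at ωB97M-V/def2-TZVP on geometries from B3LYP-D3(BJ)/def2-SVP in the gas phase, and a barrier is counted from the separated molecules. At the level of the geometry the climb can be taken apart: the 14.2 kcal/mol of electronic energy to distort partner A, the 13.5 kcal/mol of electronic energy to distort partner B and the electronic interaction energy of -24.7 kcal/mol between them add up to the barrier of 3.0 kcal/mol in electronic energy above the separated molecules at B3LYP-D3(BJ)/def2-SVP in the gas phase. The reaction as a whole comes with a reaction energy of -19.4 kcal/mol in electronic energy between the separate, relaxed molecules of the two sides at ωB97M-V/def2-TZVP//B3LYP-D3(BJ)/def2-SVP in the gas phase. The computed answer to your question is a barrier of 9.1 kcal/mol in electronic energy above the separated molecules at ωB97M-V/def2-TZVP//B3LYP-D3(BJ)/def2-SVP in the gas phase. The blind forecast of 16.0 kcal/mol for the barrier in electronic energy above the separated molecules at ωB97M-V/def2-TZVP//B3LYP-D3(BJ)/def2-SVP in the gas phase lies 6.9 kcal/mol over the calculated value.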